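What the drawing shows: `COC(=O)[C:6]1=[C:2](c2ccccc2Cl)[N:7](C)[C:3](=[O:10])[C:4]1=[O:5]>>COC(=O)[C:6](/[C:2](c1ccccc1Cl)=[N:7]/C)=[C:4]=[O:5].[C-:3]#[O+:10]`. The ring of the reactant has five atoms: C6, C2, N7, C3 and C4. C3 and C4 are neighbouring carbonyl carbons, C3 carrying O10 and C4 carrying O5. N7 bears a methyl group and stands next to C3. C2, on the other side of N7, bears an ortho-chlorophenyl group. C6 bears the methyl ester group and is drawn double-bonded to C2.

The step drawn here, read from left to right, is a loss of carbon monoxide from a pyrrole-2,3-dione to an imidoylketene. Two bonds break, N7-C3 and C3-C4, and C3 leaves with O10 as a separate molecule. The five-membered ring is gone in the other product. N7-C2 rises to a double bond, C6-C2 drops to a single bond, C4-C6 rises to a double bond and, in the carbon monoxide that leaves, C3-O10 rises to a triple bond. C6, C4 and O5 make up the ketene end of the other product.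

Open questions for these notes. How high is the saddle point that breaks N7-C3 and C3-C4? How far does that barrier differ from one level of theory to another? And what energy separates the two sides?

The saddle point and the minima on both sides were optimised at B3LYP-D3(BJ)/def2-SVP in gas phase, and each other level here is a single point on those structures. For all that comes, energies are given in electronic energy at B3LYP-D3(BJ)/def2-SVP in the gas phase, unless something else is named, and a barrier is counted from the reactant at its lowest located minimum.

Shifts get written down ahead of barriers. Taking the single points in turn, set against B3LYP-D3(BJ)/def2-SVP, B3LYP-D3(BJ)/6-31G(d)//B3LYP-D3(BJ)/def2-SVP lowers the barrier, counted from the reactant at its lowest located minimum, by 2.9 kcal/mol, both in electronic energy in the gas phase. Next, set against B3LYP-D3(BJ)/def2-SVP, M06-2X/6-31G(d)//B3LYP-D3(BJ)/def2-SVP lowers the barrier, counted from the reactant at its lowest located minimum, by 1.1 kcal/mol, both in electronic energy in the gas phase. For the third single point, set against B3LYP-D3(BJ)/def2-SVP, ωB97M-V/def2-TZVP//B3LYP-D3(BJ)/def2-SVP lowers the barrier, counted from the reactant at its lowest located minimum, by 2.6 kcal/mol, both in electronic energy in the gas phase. The remaining two levels carry one name with two basis sets. Of these, set against B3LYP-D3(BJ)/def2-SVP, ωB97X-D/6-311+G(d,p)//B3LYP-D3(BJ)/def2-SVP raises the barrier, counted from the reactant at its lowest located minimum, by 1.3 kcal/mol, both in electronic energy in the gas phase. For the other one, set against B3LYP-D3(BJ)/def2-SVP, ωB97X-D/def2-SVP//B3LYP-D3(BJ)/def2-SVP raises the barrier, counted from the reactant at its lowest located minimum, by 6.5 kcal/mol, both in electronic energy in the gas phase.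

Now the barriers, in the same order, with the geometry's own level at the head. For this step, keeping the structures of the saddle point and of the minima on both sides as B3LYP-D3(BJ)/def2-SVP gave them, the barrier in electronic energy above the reactant at its lowest located minimum in the gas phase is 45.7 kcal/mol at B3LYP-D3(BJ)/def2-SVP, 42.8 kcal/mol at B3LYP-D3(BJ)/6-31G(d), 44.6 kcal/mol at M06-2X/6-31G(d), 43.1 kcal/mol at ωB97M-V/def2-TZVP, 47.0 kcal/mol at ωB97X-D/6-311+G(d,p) and 52.2 kcal/mol at ωB97X-D/def2-SVP.

Now the reaction energies, in that order again. The step comes with a 39.5 kcal/mol reaction energy in electronic energy between the separate, relaxed molecules of the two sides at B3LYP-D3(BJ)/def2-SVP in the gas phase. The first single point brings a 37.2 kcal/mol reaction energy in electronic energy between the separate, relaxed molecules of the two sides at B3LYP-D3(BJ)/6-31G(d)//B3LYP-D3(BJ)/def2-SVP in the gas phase. Then comes a 34.3 kcal/mol reaction energy in electronic energy between the separate, relaxed molecules of the two sides at M06-2X/6-31G(d)//B3LYP-D3(BJ)/def2-SVP in the gas phase. The calculation next has a 28.9 kcal/mol reaction energy in electronic energy between the separate, relaxed molecules of the two sides at ωB97M-V/def2-TZVP//B3LYP-D3(BJ)/def2-SVP in the gas phase. After that stands a 33.3 kcal/mol reaction energy in electronic energy between the separate, relaxed molecules of the two sides at ωB97X-D/6-311+G(d,p)//B3LYP-D3(BJ)/def2-SVP in the gas phase. The last of the six is a 41.6 kcal/mol reaction energy in electronic energy between the separate, relaxed molecules of the two sides at ωB97X-D/def2-SVP//B3LYP-D3(BJ)/def2-SVP in the gas phase.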